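`COC(=O)[c:4]1o[cH:5][cH:1][cH:9]1.C/[N:3]=[CH:7]/c1ccoc1`

Notes to self on the furan and imine step, for later. The ester group sits on C4, the ring carbon bonded to the furan oxygen, and C5 on the far side of that oxygen carries only hydrogen. In the imine, the methyl group stands on N3 and a second furan ring stands on C7. The step as drawn: `COC(=O)[c:4]1o[cH:5][cH:1][cH:9]1.C/[N:3]=[CH:7]/c1ccoc1>>COC(=O)[C@:4]12O[C@H:5]([CH:1]=[CH:9]1)[C@@H:7](c1ccoc1)[N:3]2C`. The step drawn here, read from left to right, is a hetero-Diels-Alder reaction of a diene with a heterodienophile. Two bonds form, C5-C7 and C4-N3. C1-C9 rises to a double bond. C5-C1 drops to a single bond, C9-C4 drops to a single bond, and C7-N3 drops to a single bond. The transition state is exo, and its reacting atoms form a ring of six atoms.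

What should the structures alone suggest? The forecaster reasoned that the ester group on C4 would make the furan a less nucleophilic diene. It reasoned that an imine with nothing withdrawing on nitrogen would be a sluggish partner. The forecaster concluded that the two partners would be mismatched and that this should show up in the barrier. For the overall energy, the forecaster reasoned that the furan ring would pay for its lost aromatic character. It thought a new carbon-nitrogen single bond would be weaker than a carbon-carbon bond. It expected the bridged bicycle to cost energy as well, and it judged that turning two pi bonds into two sigma bonds should still leave the step downhill.

Now the energies. Convention first: the level is ωB97M-V/def2-TZVP//B3LYP-D3(BJ)/def2-SVP in the gas phase, the energies are given in electronic energy and a barrier is counted from the separated molecules, unless something else is named. The saddle point sits at a barrier of 28.5 kcal/mol at ωB97M-V/def2-TZVP//B3LYP-D3(BJ)/def2-SVP in the gas phase, in electronic energy, above the separated molecules. Concerning the climb, the blind forecast of 29.0 kcal/mol for the barrier in electronic energy above the separated molecules at ωB97M-V/def2-TZVP//B3LYP-D3(BJ)/def2-SVP in the gas phase lies 0.5 kcal/mol over the calculated value and counts as a hit.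

The other possible zero is the complex at the reactant end of the path. From there the calculation gives a barrier of 35.2 kcal/mol at ωB97M-V/def2-TZVP//B3LYP-D3(BJ)/def2-SVP in the gas phase, in electronic energy, above the complex of the two partners. The gap between the two zeros also has a number of its own on the level of the geometries. Counted from the complex of the two partners the barrier in electronic energy at B3LYP-D3(BJ)/def2-SVP in the gas phase is 10.1 kcal/mol higher than counted from the separated molecules. One caution: in a basis of this size each partner borrows the other's basis functions once the two are close, which lowers the complex and the transition state by a few kcal/mol against the separated molecules (basis-set superposition).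

Next, keep the geometries fixed and change the method. Here one set of structures, the saddle point and the minima on both sides as optimised at B3LYP-D3(BJ)/def2-SVP, gives a barrier in electronic energy above the separated molecules in the gas phase of 27.1 kcal/mol at B3LYP-D3(BJ)/def2-SVP, 38.6 kcal/mol at B3LYP/6-31G(d), 22.6 kcal/mol at PBE0-D3(BJ)/def2-SVP and 28.5 kcal/mol at ωB97M-V/def2-TZVP. Each of the other methods can be held against the method that made the geometries. Set against B3LYP-D3(BJ)/def2-SVP, B3LYP/6-31G(d)//B3LYP-D3(BJ)/def2-SVP raises the barrier, counted from the separated molecules, by 11.5 kcal/mol; both barriers are in electronic energy in the gas phase. Set against B3LYP-D3(BJ)/def2-SVP, PBE0-D3(BJ)/def2-SVP//B3LYP-D3(BJ)/def2-SVP lowers the barrier, counted from the separated molecules, by 4.5 kcal/mol; both barriers are in electronic energy in the gas phase.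

Continuum media come last. For acetonitrile, at B3LYP-D3(BJ)/def2-SVP, in electronic energy, a conductor-like polarizable continuum model of acetonitrile in place of the gas phase raises the barrier, counted from the separated molecules, by 1.9 kcal/mol. The second acetonitrile model agrees in direction: at B3LYP-D3(BJ)/def2-SVP, in electronic energy, the SMD (solvation model based on density) continuum model of acetonitrile in place of the gas phase raises the barrier, counted from the separated molecules, by 1.6 kcal/mol. With toluene, at B3LYP-D3(BJ)/def2-SVP, in electronic energy, a conductor-like polarizable continuum model of toluene in place of the gas phase raises the barrier, counted from the separated molecules, by 1.1 kcal/mol. The second toluene model completes the set: at B3LYP-D3(BJ)/def2-SVP, in electronic energy, the SMD (solvation model based on density) continuum model of toluene in place of the gas phase raises the barrier, counted from the separated molecules, by 1.3 kcal/mol.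

Where does the step lead? The geometry method gives a reaction energy of 18.3 kcal/mol at B3LYP-D3(BJ)/def2-SVP in the gas phase, in electronic energy, between the minima at the two ends of the path. The end minima show a reaction energy of 9.3 kcal/mol at ωB97M-V/def2-TZVP//B3LYP-D3(BJ)/def2-SVP in the gas phase, in electronic energy, between the minima at the two ends of the path. The two sides show a reaction energy of 2.3 kcal/mol at ωB97M-V/def2-TZVP//B3LYP-D3(BJ)/def2-SVP in the gas phase, in electronic energy, between the separate, relaxed molecules of the two sides. The blind forecast of -7.0 kcal/mol for the reaction energy in electronic energy between the separate, relaxed molecules of the two sides at ωB97M-V/def2-TZVP//B3LYP-D3(BJ)/def2-SVP in the gas phase lies 9.3 kcal/mol under the calculated value.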